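`C1O[CH:8]1[CH:3]([NH2:5])[NH2:1]`

Start with the groups at the reacting atoms: two amino groups, N1 and N5, sit on C3, and right next to C3 stands C8, a carbon of an epoxide ring, in `C1O[CH:8]1[CH:3]([NH2:5])[NH2:1]>>[NH2+:5]=[C-:3][NH2:1].C1O[CH2:8]1`. This step is classed by the bonds that change in it: a carbon-hydrogen bond forms, a carbon-carbon bond breaks, a carbon-hydrogen bond breaks and a carbon-nitrogen single bond becomes a double bond; the other members are steps that start from one molecule, taken from two public data sets and computed anew, that share this pattern. The sorting looks at the changing bonds and at which of them share an atom, at nothing beyond in the molecule; the members hold up to 10 non-hydrogen atoms.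

What is the reactant, then? It is one neutral molecule built around a three-membered ring of one oxygen and two carbons, and C8 is one of those two carbons. What does C8 carry beyond the ring? One hydrogen and the link to C3. And what does C3 hold? Four single bonds: to H3, to N1, to N5 and to C8.

Which bonds change? The C3-H3 bond breaks, the C8-C3 bond breaks and the new C8-H3 bond forms, all in the same step. At the saddle point three of the five named atoms form a ring.

What do you get from the one molecule? Two molecules. One is `C1[CH2:8]O1`, the ring with no substituent, where C8 now bears two hydrogens, the former H3 among them. The other is `[NH2:1][C-:3]=[NH2+:5]`, where C3 bears N1 and N5 and no hydrogen. C3-N5 rises to a double bond, and the drawing places a formal negative charge on C3 and a formal positive charge on N5.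

The two barriers told here count from the minimum at the reactant end of the path; in this class one molecule passes through the saddle point; all at B3LYP-D3(BJ)/def2-SVP, geometries and harmonic frequencies too, as an ideal gas at 298.15 K and 1 atm. A Gibbs free energy of activation adds to the electronic barrier the changes in zero-point energy, thermal enthalpy and, times minus the temperature, entropy. -5.5 kcal/mol: that is the correction of this step, whose barrier is 95.6 kcal/mol in electronic energy and 90.1 kcal/mol in free energy. Taken alone the entropy term amounts to -0.6 kcal/mol; with one molecule, translation is kept and rotation nearly so, and what changes is vibration. Over 89 counted steps of the class: a median correction of -5.5 kcal/mol, -6.4 kcal/mol to -4.3 kcal/mol for four in five; this step's correction lies inside that range. A margin of 1.2 kcal/mol around the electronic barrier less 5.5 kcal/mol took in at least four in five of these steps: keep it for a further step. 95.6 kcal/mol less 5.5 kcal/mol leaves 90.1 kcal/mol; computed: 90.1 kcal/mol; the gap, 0.0 kcal/mol, lies inside the margin.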